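Bonds to make and break, read off `[O:5]=[CH2:7].C=[CH:8][N:9](N)OC>>C=[CH:8][O:5][CH2:7][N:9](N)OC`: C7-N9 and C8-O5 to make, N9-C8 to break, C7-O5 to take from double to single. A class here gathers steps in which the same bonds change; in this step a carbon-nitrogen bond forms, a carbon-oxygen bond forms, a carbon-nitrogen bond breaks and a carbon-oxygen double bond becomes a single bond; its fellow members are steps that start from two molecules, from a public data set, recomputed here. Membership goes by the changing bonds and by which of them share an atom, not by what else the molecules bear; the largest member has 10 non-hydrogen atoms.

Partners first. One is formaldehyde, `[CH2:7]=[O:5]`: O5 is doubly bonded to C7, and C7 carries two hydrogens besides. The other, `C=[CH:8][N:9](N)OC`, is a vinyl compound on nitrogen. C8 is the inner carbon of the vinyl group: it bears one hydrogen, a double bond to a terminal methylene carbon, and N9. N9 has three single bonds: to C8, to the nitrogen of an amino group, and to the oxygen of a methoxy group. Neither molecule carries a formal charge.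

At the saddle point the reacting atoms C7, O5, C8 and N9 form a ring of four atoms. The product, `C=[CH:8][O:5][CH2:7][N:9](N)OC`, has a new ether link: O5 stands between C8 and C7 with two single bonds, and the vinyl group now hangs on oxygen in place of nitrogen. C7 has become a methylene bridge from O5 to N9, and N9 bears C7 in the place of C8.

In this class two molecules meet at the saddle point; its barriers here are measured from the separated molecules, at B3LYP-D3(BJ)/def2-SVP, on that level's own geometries and harmonic frequencies, each gas ideal at 1 atm, 298.15 K. Three terms lead from the electronic barrier to the free energy of activation: zero-point energy, thermal enthalpy, and minus the temperature times the entropy, each as a change. This step's barrier is 48.6 kcal/mol in electronic energy and 62.9 kcal/mol in free energy: a correction of +14.3 kcal/mol. The entropy term alone comes to +13.2 kcal/mol: at the saddle point two molecules move as one unit, and free motion has turned into vibration. Among 120 steps of this class the correction runs from +11.8 kcal/mol to +15.4 kcal/mol in four cases of five, with +14.0 kcal/mol as its median; the step told here lies inside that range. An estimate for a further step of the class: its electronic barrier and 14.0 kcal/mol on top, give or take 2.2 kcal/mol; at least four counted steps in five bear that out. The rule's answer for this step is 62.6 kcal/mol, the calculated barrier 62.9 kcal/mol; they part by 0.3 kcal/mol: inside the margin.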